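`CC(C)(C1CCCC1)[S@@H+:2][SiH2-:8]`

Read the left-hand structure from the sulfur outward. S2 bears a carbon that carries two methyl groups and a cyclopentyl ring; it also bears the hydrogen H2 and the silicon Si8, and Si8 has two hydrogens of its own. The drawing places a formal positive charge on S2 and a formal negative charge on Si8. The step as drawn is `CC(C)(C1CCCC1)[S@@H+:2][SiH2-:8]>>CC(C)(C1CCCC1)[S:2][SiH3:8]`. The step drawn here, read from left to right, is a shift of a hydrogen from sulfur to silicon in the Lewis adduct of a silylene with a single thiol molecule, the second half of the insertion into the S-H bond, computed in the gas phase.

Two bonds must change in the drawing: Si8-H2 forms and S2-H2 breaks. S2 and Si8 stay joined, the alkyl group stays on S2, and both formal charges are gone on the right, where silicon carries three hydrogens.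

How high does the saddle point between these two structures stand? From which point is that height counted, and how far does the figure move if the starting point moves? What do other levels of theory give on the same geometries, and what does a continuum medium do to the figure? And where does the step end?

Here the level is ωB97M-V/def2-TZVP//B3LYP-D3(BJ)/def2-SVP in the gas phase, energies are told in electronic energy and a barrier is measured from the reactant at its lowest located minimum, save where something else is named. The passage of H2 from S2 to Si8 meets a barrier of 22.0 kcal/mol in electronic energy above the reactant at its lowest located minimum at ωB97M-V/def2-TZVP//B3LYP-D3(BJ)/def2-SVP in the gas phase. The count can also start from the end of the path on the reactant side. From there, the same saddle point carries a barrier of 21.0 kcal/mol in electronic energy above the minimum at the reactant end of the path at ωB97M-V/def2-TZVP//B3LYP-D3(BJ)/def2-SVP in the gas phase.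

Next comes the level of theory, with the geometries left as they are. On the geometries optimised at B3LYP-D3(BJ)/def2-SVP, the saddle point's and those of the minima on both sides, the barrier in electronic energy above the reactant at its lowest located minimum in the gas phase comes to 18.8 kcal/mol at B3LYP-D3(BJ)/def2-SVP, 20.9 kcal/mol at M06-2X/def2-TZVP, 18.3 kcal/mol at PBE0-D3(BJ)/def2-SVP and 22.0 kcal/mol at ωB97M-V/def2-TZVP. Two of these levels can be compared directly with the one that produced the geometries. In the first comparison, from B3LYP-D3(BJ)/def2-SVP to M06-2X/def2-TZVP//B3LYP-D3(BJ)/def2-SVP the barrier, counted from the reactant at its lowest located minimum, rises by 2.1 kcal/mol; both barriers are in electronic energy in the gas phase. In the second, from B3LYP-D3(BJ)/def2-SVP to PBE0-D3(BJ)/def2-SVP//B3LYP-D3(BJ)/def2-SVP the barrier, counted from the reactant at its lowest located minimum, moves by 0.5 kcal/mol: the two values count as about the same; both barriers are in electronic energy in the gas phase.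

The continuum media come last, with two models for each of two solvents. In the first solvent, the barrier, counted from the reactant at its lowest located minimum, rises by 4.0 kcal/mol on the way from the gas phase into a conductor-like polarizable continuum model of acetonitrile, at B3LYP-D3(BJ)/def2-SVP, in electronic energy, and the barrier, counted from the reactant at its lowest located minimum, rises by 3.8 kcal/mol on the way from the gas phase into the SMD (solvation model based on density) continuum model of acetonitrile, at B3LYP-D3(BJ)/def2-SVP, in electronic energy. In the second solvent, the barrier, counted from the reactant at its lowest located minimum, rises by 2.1 kcal/mol on the way from the gas phase into a conductor-like polarizable continuum model of toluene, at B3LYP-D3(BJ)/def2-SVP, in electronic energy, and the barrier, counted from the reactant at its lowest located minimum, rises by 1.7 kcal/mol on the way from the gas phase into the SMD (solvation model based on density) continuum model of toluene, at B3LYP-D3(BJ)/def2-SVP, in electronic energy.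

The step has a -41.8 kcal/mol reaction energy in electronic energy between the minima at the two ends of the path at B3LYP-D3(BJ)/def2-SVP in the gas phase. It also has a -43.6 kcal/mol reaction energy in electronic energy between the minima at the two ends of the path at ωB97M-V/def2-TZVP//B3LYP-D3(BJ)/def2-SVP in the gas phase.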